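Take the groups at the reacting atoms, as drawn: `O=[C:4]([CH:3]=[N+:6]=[N-:9])[CH2:1]Oc1ccccc1>>[N:9]#[N:6].O=[C:4]=[CH:3][CH2:1]Oc1ccccc1`. C3 carries one hydrogen and the diazo group, N6 and N9 in a chain, with a formal plus charge on N6 and a formal minus charge on N9. Beside it stands C4, the carbonyl carbon, which joins C3 to C1. And C1? You see a methylene carbon with the phenoxy group on it. As drawn, from left to right, this step is a Wolff rearrangement. Which bonds must change? C3-N6 breaks, and N6 leaves with N9 as dinitrogen, `[N:9]#[N:6]`. N6-N9, drawn double in the reactant, is a triple bond there. C1-C4 breaks and C1-C3 forms, which carries the methylene carbon with its phenoxy group from C4 over to C3. What is new in the other product, `O=[C:4]=[CH:3][CH2:1]Oc1ccccc1`? C4-C3 rises to a double bond, which makes this molecule a ketene: C4 now bears its oxygen and C3, and C3 bears its hydrogen and C1.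

Gas phase, electronic energies, barriers from the reactant at its lowest located minimum; the geometries come from B3LYP-D3(BJ)/def2-SVP. 47.3 kcal/mol at B3LYP-D3(BJ)/def2-SVP, 42.4 kcal/mol at B3LYP-D3(BJ)/def2-TZVP: this step's barrier moves by -4.9 kcal/mol between the two. The class's own record, 107 steps computed alike: a median move of -5.7 kcal/mol, eight of ten from -6.2 kcal/mol to -4.9 kcal/mol: this step lies at the upper edge of that span. The barrier at B3LYP-D3(BJ)/def2-TZVP of a next step computed alike is estimated by its barrier at B3LYP-D3(BJ)/def2-SVP with the class's median added, give or take 0.8 kcal/mol: it held in eight of ten or more of these steps. Taken as it is, this step's barrier at B3LYP-D3(BJ)/def2-SVP misses the one at B3LYP-D3(BJ)/def2-TZVP by 4.9 kcal/mol; once the median is added the distance is 0.8 kcal/mol (the sum: 41.6 kcal/mol): within the allowance. This step is one of the 107 steps counted.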